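How far does the barrier of this step shift between two kinds of calculation, and what should I allow for on a next step of its kind?

Let us begin with the groups on and next to the reacting atoms, which you can read straight off the reaction as drawn: `CC(=O)O/[CH:8]=[CH:7]/[CH:4]=[CH2:9].C=C[CH:1]=[O:5]>>C=C[C@H:1]1[CH2:9][CH:4]=[CH:7][C@@H:8](OC(C)=O)[O:5]1`. As drawn, from left to right, this step is a hetero-Diels-Alder reaction of a diene with a heterodienophile.

The diene is `CC(=O)O/[CH:8]=[CH:7]/[CH:4]=[CH2:9]`, a chain of four carbons, C8, C7, C4 and C9, with one double bond at C7-C8 and one at C9-C4, joined through the single bond C4-C7. One end of the chain, C8, bears a hydrogen and an acetate group, tied to C8 through an oxygen of the ester. The other end, C9, is a methylene end. The inner carbons C7 and C4 bear one hydrogen each. The heterodienophile is `C=C[CH:1]=[O:5]`, an aldehyde whose reacting double bond is C1-O5. C1 bears the aldehyde hydrogen and a vinyl group, and the double bond of that vinyl group stays out of the bond changes.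

Now the changes. Two bonds form: C9-C1 joins the methylene end of the diene to the aldehyde carbon, and C8-O5 joins the acetate-bearing end to the aldehyde oxygen. C1-O5 drops to a single bond. C7-C8 drops to a single bond, C9-C4 drops to a single bond, and C4-C7 rises to a double bond. At the saddle point the six reacting atoms form a ring, and this transition state is endo.

New in the product `C=C[C@H:1]1[CH2:9][CH:4]=[CH:7][C@@H:8](OC(C)=O)[O:5]1` is a six-membered ring of five carbons and one oxygen. Its oxygen O5 links C1, bearing the vinyl group, to C8, bearing the acetate group.

Counted from the separated molecules: electronic energies, gas phase, geometries from B3LYP-D3(BJ)/def2-SVP throughout. This step's barrier is 22.6 kcal/mol at M06-2X/def2-TZVP and 22.6 kcal/mol at ωB97M-V/def2-TZVP: it moves by 0.0 kcal/mol. Its class, 638 steps computed alike, has a median of -0.2 kcal/mol for that change, with eight of ten from -1.2 kcal/mol to +0.8 kcal/mol: this step lies inside that span. The class's median move, -0.2 kcal/mol, is small: what counts on a next step of this class computed alike is the allowance: the barrier at M06-2X/def2-TZVP with the median added came within 1.0 kcal/mol of the barrier at ωB97M-V/def2-TZVP in eight of ten or more of these steps. This step's own sum, 22.4 kcal/mol, misses its barrier at ωB97M-V/def2-TZVP by 0.2 kcal/mol: within the allowance.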